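`CNC(=O)[C@@H]1C[C@@H:9]2[C:5](C(=O)OC)=[CH:8][C@H:3]1[C:2](=O)[O:6]2`

C3-C2 and C9-O6 are the two bonds to break in `CNC(=O)[C@@H]1C[C@@H:9]2[C:5](C(=O)OC)=[CH:8][C@H:3]1[C:2](=O)[O:6]2>>CNC(=O)[C@@H]1C[CH:9]=[C:5](C(=O)OC)[CH:8]=[CH:3]1.O=[C:2]=[O:6]`, and no bond between a new pair of atoms forms anywhere in it. As drawn, from left to right, this step is a retro-Diels-Alder loss of carbon dioxide from the bicyclic adduct of a 2-pyrone and an alkene.

Notes to self, getting the skeleton straight. The reactant `CNC(=O)[C@@H]1C[C@@H:9]2[C:5](C(=O)OC)=[CH:8][C@H:3]1[C:2](=O)[O:6]2` is bicyclic: a six-membered carbon ring with a two-atom bridge spanning opposite corners. C3 and C9 are the corners that carry the bridge. The bridge is a cyclic ester: C2 is its carbonyl carbon, bonded to C3, and O6 is its ring oxygen, bonded to C9. C2 and O6 are bonded to each other as well.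

Now the two routes round the carbon ring from C3 to C9. One runs through C8 and C5, and C8=C5 is the one drawn alkene of the reactant. C8 bears a hydrogen. C5 bears the methyl ester group, and C5 is bonded directly to C9. The other route runs through two unlabelled carbons. The one on C3 bears the methylamide group and a hydrogen, and it is a stereocentre as drawn. The one on C9 is a plain methylene. C3 and C9 each carry one hydrogen.

Bookkeeping across the step: C3-C2 breaks and C9-O6 breaks. C3-C8 rises to a double bond, C5-C9 rises to a double bond, and C8-C5 drops to a single bond. In the bridge, O6-C2 rises to a double bond. C2 already has its carbonyl oxygen, and the two atoms leave with that oxygen as `O=C=O`.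

What stays behind is the carbon ring alone, the diene `CNC(=O)[C@H]1[CH:3]=[CH:8][C:5](C(=O)OC)=[CH:9]C1`. Its four diene carbons run C9, C5, C8, C3 in that sequence. The ester group now sits on C5, an inner carbon of the diene. The amide-bearing carbon is bonded to the diene end C3, and the methylene is bonded to the diene end C9. That stereocentre is still there as drawn in the product.

At B3LYP-D3(BJ)/def2-SVP in the gas phase: electronic energies, counted from the minimum at the reactant end of the path; a bond's progress is the share made of its change in Wiberg bond order between the path's two ends.

The barrier comes to 30.1 kcal/mol, the reaction energy to -8.5 kcal/mol.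

The saddle point in numbers: C3-C2 1.82 Å (bond order 0.56) and C9-O6 2.17 Å (bond order 0.27).

The 246 steps of its class, computed alike, have a median of 54% for how far the two breaking bonds have come at the saddle point, and eight of ten lie between 53% and 55%; here it is 55% on the mean: this step lies at the upper edge of that span, within a point of its end.

Of these steps the half with a reaction energy of -9.5 kcal/mol or under has its saddle points at a median of 54%, the other half at 54%: within a point of each other: in this class the two halves do not part; this step is of the less downhill half.

Beside two other classes computed alike, from the most downhill on, each with its median reaction energy and the median of how far the bonds have come at its saddle points: an intramolecular Diels-Alder reaction, 342 steps: -36.4 kcal/mol, 35%; this step's class, 246 steps: -9.5 kcal/mol, 54%; a 1,5-shift of an acyl group between the two oxygens of an enol ester of a 1,3-dicarbonyl compound, 213 steps: +0.2 kcal/mol, 50%.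

Over the steps of this step's class the bond in C3-C2's place is the further along at the saddle point in 0 of every 100, the one in C9-O6's place in 100; in 0 the two are level or no call can be made; in this step C9-O6 is the further along.

On a next step of this step's class allow for one point to either side of the class's median: eight of ten or more of its steps lie within that.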